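The 2-chlorophenyl member: `C[C:7](=[CH:9][CH-:10][N+:2](c1ccccc1Cl)=[CH2:8])[CH3:1]>>C[C:7](/[CH:9]=[CH:10]\[N:2](c1ccccc1Cl)[CH3:8])=[CH2:1]`

The 4-nitrophenyl member: `C[C:7](=[CH:9][CH-:10][N+:2](c1ccc([N+](=O)[O-])cc1)=[CH2:8])[CH3:1]>>C[C:7](/[CH:9]=[CH:10]\[N:2](c1ccc([N+](=O)[O-])cc1)[CH3:8])=[CH2:1]`

The two reactions drawn here belong to one class: read from left to right, each is a [1,6] shift of hydrogen from a methyl group, cis to the dipole on the far carbon of the vinyl group, to the methylene end of a vinyl azomethine ylide, giving an N-methyl-1-aminodiene.

The single change between the two structures is the aryl group on N2: the 2-chlorophenyl member carries a chlorine atom on the ring carbon next to the one bonded to N2, and the 4-nitrophenyl member carries a nitro group on the ring carbon opposite that one. Each reactant is a neutral ylide with separated formal charges. N2 bears the positive charge, is double-bonded to the methylene carbon C8 and singly bonded to C10, which bears the negative charge. C10 is joined to C9, C9 is double-bonded to C7, and C7 carries two methyl groups, one of which is C1 with its hydrogen H1.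

In both reactions H1-C1 breaks and H1-C8 forms, so H1 passes from C1 to C8. Along the chain, C1-C7 rises to a double bond, C7-C9 drops to a single bond, C9-C10 rises to a double bond, and N2-C8 drops to a single bond.

The aryl ring stands on N2, which itself forms and breaks no bond. N2 is directly bonded to C8, the carbon that receives H1, and lies four bonds along the chain from C1.

Each product is neutral, with the ylide's separated charges gone. N2 bears the aryl group, a methyl group made up of C8 and the former H1, and C10. The diene runs through C10, C9, C7 and C1, with C7 and N2 cis across the C9-C10 double bond.

No structure is optimised anew for the other kind of energy: geometries and harmonic frequencies are those of B3LYP-D3(BJ)/def2-SVP; two barriers that lie 1.0 kcal/mol or less apart count as too close to call; either member's barrier starts from the reactant at its lowest located minimum; every barrier below is computed at B3LYP-D3(BJ)/def2-SVP in the gas phase; for the free energies every molecule counts as an ideal gas at 1 atm and 298.15 K.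

In electronic energy one finds a barrier of 5.1 kcal/mol for the 2-chlorophenyl member and of 3.6 kcal/mol for the 4-nitrophenyl member; the gap is 1.5 kcal/mol, and the lower barrier is the 4-nitrophenyl member's.

In free energy the barrier is 5.4 kcal/mol for the 2-chlorophenyl member and 4.1 kcal/mol for the 4-nitrophenyl member; the 4-nitrophenyl member's is the lower by 1.3 kcal/mol.

With the change of the kind of energy the 2-chlorophenyl member's barrier moves by +0.3 kcal/mol and the 4-nitrophenyl member's by +0.5 kcal/mol; the gap between the two, counted as the 4-nitrophenyl member's barrier less the 2-chlorophenyl member's, changes from -1.5 kcal/mol to -1.3 kcal/mol, by 0.2 kcal/mol.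

Over 41 counted pairs, made of 49 reactions of this class, a gap moves by 0.4 kcal/mol in the median where a barrier moves by 0.5 kcal/mol (sizes alone), and by 1.0 kcal/mol or less in eight pairs of ten; of the 23 pairs whose gap is called in electronic energy, the order in free energy is the same in 17, the reverse in none and too close to call in 6; the count takes in this pair too.

When a further pair of the class is taken up, the gap in electronic energy stands for the gap in free energy, give or take 1.0 kcal/mol in eight cases of ten; a single barrier moves further, though by less than twice as much: 0.5 kcal/mol in the median against 0.4 kcal/mol; these numbers are on the change of the kind of energy alone, not on how true the harmonic treatment is.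

The gap of this pair moves by 0.2 kcal/mol, which lies within the 1.0 kcal/mol that covers eight cases of ten; and the order stands: the lower barrier is the 4-nitrophenyl member's in electronic energy and in free energy.

How often such an estimate holds was counted on some computed cases of the class; for further cases it may hold less often.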